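`CC(C)(C)[N+:4](=[CH2:1])[O-:6].COC[C:5]#[CH:3]`

Five atoms, C1, N4 and O6 of `C=[N+]([O-])C(C)(C)C` and C3 and C5 of the alkyne `C#CCOC`, make up the ring in which the bonds change, as the drawn reaction `CC(C)(C)[N+:4](=[CH2:1])[O-:6].COC[C:5]#[CH:3]>>COC[C:5]1=[CH:3][CH2:1][N:4](C(C)(C)C)[O:6]1` shows. Two bonds form, C1-C3 and O6-C5. C1-N4 drops to a single bond, and C3-C5, drawn triple in the alkyne, is drawn double in the product. The second reaction keeps `[CH2:1]=[N+:4]([O-:6])C(C)(C)C`, with its tert-butyl group on N4, and replaces the alkyne by `[CH:3]#[C:5]C1CC1`. The one change is the group on C5: methoxymethyl in the first member, joined through its methylene carbon, and cyclopropyl in the second, joined through a carbon of its three-membered ring. C5 is one end of the new O6-C5 bond, and the varied group stands directly on that reacting atom. C3, the other alkyne carbon, carries hydrogen and meets C1. What does this exchange do to the barrier? What does it do to O6-C5, the new bond at the substituted carbon, and then to C1-C3, the new bond at the other end of the alkyne? Where does each reaction end?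

Unless the sentence names something else, read every energy as electronic energy at ωB97M-V/def2-TZVP on geometries from B3LYP-D3(BJ)/def2-SVP in the gas phase and every barrier as measured from the separated molecules. In the calculation, going from the methoxymethyl member to the cyclopropyl member raises the barrier in electronic energy above the separated molecules at ωB97M-V/def2-TZVP//B3LYP-D3(BJ)/def2-SVP in the gas phase by 2.0 kcal/mol, from 10.8 kcal/mol to 12.8 kcal/mol. The transition states come next, with O6-C5 and C1-C3 in view. Here bond orders are Wiberg bond orders in the IAO basis, at B3LYP-D3(BJ)/def2-SVP. At these structures, the two members are about the same in the C1-C3 distance, the O6-C5 distance, the mean share of their change in bond order that the two forming bonds have made and the synchronicity, all at the transition state. As for the position along the path, the transition state is early in both members. Each product, `COC[C:5]1=[CH:3][CH2:1][N:4](C(C)(C)C)[O:6]1` and `CC(C)(C)[N:4]1[CH2:1][CH:3]=[C:5](C2CC2)[O:6]1`, holds a five-membered ring of C1, C3, C5, O6 and N4. For these two end points, the reaction energy in electronic energy between the separate, relaxed molecules of the two sides at ωB97M-V/def2-TZVP//B3LYP-D3(BJ)/def2-SVP in the gas phase for the methoxymethyl member, -51.4 kcal/mol, and that for the cyclopropyl member, -50.6 kcal/mol, are about the same. The geometries come with barriers of their own: the barrier in electronic energy above the separated molecules at B3LYP-D3(BJ)/def2-SVP in the gas phase for the methoxymethyl member, 5.8 kcal/mol, is lower than that for the cyclopropyl member, 7.9 kcal/mol.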